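`Fc1ccc([C:1]#[N+:6][CH2-:7])cc1.c1cc(C[C:5]#[CH:9])co1`

Let us begin with what the drawing gives us. C1 carries a fluorophenyl ring and stands in a triple bond to N6, which bears a formal positive charge. N6 is joined to C7, a methylene end with a formal negative charge. In the other molecule C5 carries a methylene group that leads on to a furan ring, and C9 at the other end of the triple bond holds one hydrogen. Written out, the step is `Fc1ccc([C:1]#[N+:6][CH2-:7])cc1.c1cc(C[C:5]#[CH:9])co1>>Fc1ccc([C:1]2=[N:6][CH2:7][CH:9]=[C:5]2Cc2ccoc2)cc1`. Two bonds form, C1-C5 and C7-C9, and the product holds a five-membered ring. The step drawn here, read from left to right, is a 1,3-dipolar cycloaddition of a nitrile ylide to an alkyne.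

What should the barrier look like from these structures alone? The forecaster reasoned that a nitrile ylide would sit high in energy and would react readily. It expected cheap distortion toward the bent transition structure and a small frontier orbital gap with the alkyne. The fluorophenyl group on C1 should delocalize the dipole and make it a little less reactive. The alkyl substituent on C5 should add a small cost at the internal carbon. An alkyne was expected to distort at a somewhat greater cost than an alkene. For the reaction energy the forecaster argued that the step would trade two pi bonds for two single bonds and a conjugated ring. One of those pi bonds would belong to a highly unstable dipole. It expected a very strongly exothermic step.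

Now we turn to the energies. The setting, unless another is named: electronic energy, ωB97M-V/def2-TZVP//B3LYP-D3(BJ)/def2-SVP, the gas phase, with a barrier measured from the separated molecules. The calculation gives a barrier of 7.2 kcal/mol at ωB97M-V/def2-TZVP//B3LYP-D3(BJ)/def2-SVP in the gas phase, in electronic energy, above the separated molecules. The blind forecast of 11.0 kcal/mol for the barrier in electronic energy above the separated molecules at ωB97M-V/def2-TZVP//B3LYP-D3(BJ)/def2-SVP in the gas phase lies 3.8 kcal/mol over the calculated value.

Let us take the kinds of energy one at a time, starting from this bare electronic value. With zero-point energy the entry on the board is a barrier of 7.9 kcal/mol at ωB97M-V/def2-TZVP//B3LYP-D3(BJ)/def2-SVP in the gas phase, in electronic energy with zero-point energy, above the separated molecules. The enthalpy of activation is the enthalpy difference between the saddle point and the separated molecules: electronic energy plus zero-point energy, thermal energy and the pressure-volume term. Enthalpy brings us to a barrier of 7.6 kcal/mol at ωB97M-V/def2-TZVP//B3LYP-D3(BJ)/def2-SVP in the gas phase, in enthalpy, above the separated molecules. Free energy opens a new line on the board, and we write a barrier of 21.2 kcal/mol at ωB97M-V/def2-TZVP//B3LYP-D3(BJ)/def2-SVP in the gas phase, in free energy (harmonic, 1 atm), above the separated molecules. Going from electronic energy to free energy (harmonic, 1 atm) at B3LYP-D3(BJ)/def2-SVP in the gas phase raises the barrier, counted from the separated molecules, by 14.0 kcal/mol. The low modes get their own treatment in the next entry, a barrier of 22.2 kcal/mol at ωB97M-V/def2-TZVP//B3LYP-D3(BJ)/def2-SVP in the gas phase, in free energy (low modes after Grimme, 1 atm), above the separated molecules. A change of standard state gives two further entries. The harmonic entry becomes a barrier of 19.3 kcal/mol at ωB97M-V/def2-TZVP//B3LYP-D3(BJ)/def2-SVP in the gas phase, in free energy (harmonic, 1 M), above the separated molecules. The low-mode entry becomes a barrier of 20.3 kcal/mol at ωB97M-V/def2-TZVP//B3LYP-D3(BJ)/def2-SVP in the gas phase, in free energy (low modes after Grimme, 1 M), above the separated molecules.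

Where does the step lead? The path ends with a -87.6 kcal/mol reaction energy at ωB97M-V/def2-TZVP//B3LYP-D3(BJ)/def2-SVP in the gas phase, in electronic energy, between the minima at the two ends of the path. We also note a -82.8 kcal/mol reaction energy at B3LYP-D3(BJ)/def2-SVP in the gas phase, in electronic energy, between the minima at the two ends of the path. The last entry is a -94.8 kcal/mol reaction energy at ωB97M-V/def2-TZVP//B3LYP-D3(BJ)/def2-SVP in the gas phase, in electronic energy, between the separate, relaxed molecules of the two sides. The blind forecast of -63.0 kcal/mol for the reaction energy in electronic energy between the separate, relaxed molecules of the two sides at ωB97M-V/def2-TZVP//B3LYP-D3(BJ)/def2-SVP in the gas phase lies 31.8 kcal/mol over the calculated value.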